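`O=[c:9]1[o:7][n:5][c:6](-[c:4]2ccc(-c3ccccc3)nc2)[o:1]1>>O=[C:9]=[O:7].c1ccc(-c2cc[c:4]([N:5]=[C:6]=[O:1])cn2)cc1`

`COC(OC)c1cc[c:4](-[c:6]2[n:5][o:7][c:9](=O)[o:1]2)cn1>>COC(OC)c1cc[c:4]([N:5]=[C:6]=[O:1])cn1.O=[C:9]=[O:7]`

The two reactions shown share their class: either one, taken from left to right as drawn, is a loss of carbon dioxide from a dioxazolone to an isocyanate (the Lossen type).

One group separates the two structures: the phenyl member carries a phenyl group on its pyridine ring at the place where the dimethoxymethyl member carries a dimethoxymethyl group, a carbon with two methoxy groups and one hydrogen. In both members the left-hand side is one molecule, a five-membered ring of C9, O7, N5, C6 and O1, with a carbonyl oxygen on C9 and with C6 bonded to the pyridine carbon C4. The right-hand side is two molecules: carbon dioxide, built from C9, O7 and the carbonyl oxygen, and an isocyanate, in which C4 bears the chain of N5, C6 and O1. Between the two sides, C4-N5 forms as a new bond, and C4-C6, N5-O7 and C9-O1 are lost. C6-O1 rises to a double bond, and O7-C9 rises to a double bond. The changed group is bonded to neither C4 nor a neighbour of C4. It is attached to the pyridine carbon opposite C4, with two ring atoms between them along either way round the ring, and next to the ring nitrogen. It has that place on both sides: on the left C4 bears C6, on the right C4 bears N5.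

Two reaction energies within 1.0 kcal/mol of each other are too close to call; otherwise the more negative one is named as the lower; the four reaction energies are electronic energies, computed at B3LYP-D3(BJ)/def2-SVP; the four numbers rest on the structures optimised in the gas phase; both reaction energies are defined alike: the difference between the separate, relaxed molecules of the two sides, with the left-hand side subtracted. The phenyl member has a reaction energy of -41.3 kcal/mol in the gas phase, the dimethoxymethyl member one of -41.7 kcal/mol, 0.4 kcal/mol from each other: no lower member is named. The phenyl member's reaction energy in a conductor-like polarizable continuum model of acetonitrile amounts to -40.6 kcal/mol, the dimethoxymethyl member's to -41.8 kcal/mol; the two differ by 1.2 kcal/mol, with the dimethoxymethyl member the lower. Run the dimethoxymethyl member's reaction forwards and the phenyl member's backwards, on paper: the energy of that exchange is the dimethoxymethyl member's reaction energy less the phenyl member's. The phenyl member's reaction energy shifts by +0.7 kcal/mol between the gas phase and the conductor-like model of acetonitrile; the dimethoxymethyl member's shifts by -0.1 kcal/mol; the difference reads -0.4 kcal/mol in the gas phase and -1.2 kcal/mol in the conductor-like model of acetonitrile and so changes by 0.8 kcal/mol. The count for this class covers 269 pairs built from 190 reactions: a pair's difference changes by a median of 0.2 kcal/mol, against 1.1 kcal/mol for a reaction energy alone, both as sizes; in eight pairs out of ten the change is 0.5 kcal/mol or less; 104 pairs can be ranked in the gas phase, and in the conductor-like model of acetonitrile the ranking is unchanged in 96, reversed in none and lost, as too close, in 8; this pair is one of the pairs counted for the class. For one more pair from the class, the difference in the gas phase is kept as the estimate in the conductor-like model of acetonitrile, with 0.5 kcal/mol either way covering eight cases out of ten; the lower member stays the lower in 96 of 104 pairs that can be ranked; one reaction energy alone shifts by 1.1 kcal/mol in the median, at least double the 0.2 kcal/mol of a difference; agreement between the two settings is counted; the accuracy of the continuum model is a separate matter. For this pair the rule is off by 0.8 kcal/mol, a miss outside the 0.5 kcal/mol that covers eight pairs in ten; the call is too close in the gas phase; in the conductor-like model of acetonitrile the lower reaction energy belongs to the dimethoxymethyl member.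

How often such an estimate holds was counted on some computed cases of the class; for further cases it may hold less often.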